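The ring to watch, at the saddle point of this step, holds six reacting atoms, and the step as drawn is `CC(=O)OC[C:6](=[CH2:4])[CH2:1][B-:9](F)(F)[N+:7](C)=[CH2:2]>>CC(=O)OC[C:6]([CH2:4][CH2:2][N:7](C)[B:9](F)F)=[CH2:1]`. Walking round that ring gives C1, B9, N7, C2, C4 and C6, and at the saddle point it is a chair. The step drawn here, read from left to right, is a transfer of the allyl group from boron to the imine carbon within the adduct of an allylborane with an imine, over a ring of six, giving an aminoborane.

Read the left-hand structure the way you read any starting material. Boron, B9, carries two fluorines and a formal minus charge. It is bonded to N7, which carries a methyl group, a formal plus charge and a double bond to C2, the methylene end of the imine. B9 also holds C1, a methylene carbon joined to C6. C6 has a double bond to C4, another methylene end, and it carries a side chain with the ester group.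

Now follow the atoms to the right-hand structure. C4-C2 forms, so the alkene end of the allyl group ends up on the imine carbon. C1-B9 breaks, so boron lets go of the carbon that held it. C6-C1 gains double-bond character, while C4-C6 and N7-C2 each drop to a single bond. The formal charges on B9 and N7 are gone in the product, and B9 is still bonded to N7. The ester group stays on its side chain.

Two questions matter to anyone planning around this step. How high is the barrier from the adduct? And how far does that number depend on the level used?

The saddle point and the minima on both sides were optimised at B3LYP-D3(BJ)/def2-SVP in gas phase, and every other level here is a single point on those structures. For the energies, what follows is electronic energy at B3LYP-D3(BJ)/def2-SVP in the gas phase, with each barrier counted from the reactant at its lowest located minimum, wherever nothing else is named. The calculation gives a 6.4 kcal/mol barrier in electronic energy above the reactant at its lowest located minimum at B3LYP-D3(BJ)/def2-SVP in the gas phase. The first single point on those structures comes to a 5.9 kcal/mol barrier in electronic energy above the reactant at its lowest located minimum at B3LYP-D3(BJ)/6-31G(d)//B3LYP-D3(BJ)/def2-SVP in the gas phase. A second single point returns an 8.8 kcal/mol barrier in electronic energy above the reactant at its lowest located minimum at M06-2X/6-311+G(d,p)//B3LYP-D3(BJ)/def2-SVP in the gas phase. The third gives an 8.9 kcal/mol barrier in electronic energy above the reactant at its lowest located minimum at M06-2X/def2-TZVP//B3LYP-D3(BJ)/def2-SVP in the gas phase.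

How far below the adduct does the aminoborane lie? The optimised minima carry a reaction energy of -19.6 kcal/mol in electronic energy between the reactant and the product, each at its lowest located minimum at B3LYP-D3(BJ)/def2-SVP in the gas phase. The first single point carries a reaction energy of -20.6 kcal/mol in electronic energy between the reactant and the product, each at its lowest located minimum at B3LYP-D3(BJ)/6-31G(d)//B3LYP-D3(BJ)/def2-SVP in the gas phase. The second and third carry a reaction energy of -19.3 kcal/mol in electronic energy between the reactant and the product, each at its lowest located minimum at M06-2X/6-311+G(d,p)//B3LYP-D3(BJ)/def2-SVP in the gas phase and a reaction energy of -20.7 kcal/mol in electronic energy between the reactant and the product, each at its lowest located minimum at M06-2X/def2-TZVP//B3LYP-D3(BJ)/def2-SVP in the gas phase.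

Now back to the barrier, taking each single point in the same order against the level of the geometry. To begin with, in electronic energy in the gas phase, the change from B3LYP-D3(BJ)/def2-SVP to B3LYP-D3(BJ)/6-31G(d)//B3LYP-D3(BJ)/def2-SVP moves the barrier, counted from the reactant at its lowest located minimum, by 0.5 kcal/mol: the two values count as about the same. Next, in electronic energy in the gas phase, the change from B3LYP-D3(BJ)/def2-SVP to M06-2X/6-311+G(d,p)//B3LYP-D3(BJ)/def2-SVP raises the barrier, counted from the reactant at its lowest located minimum, by 2.4 kcal/mol. For the third, in electronic energy in the gas phase, the change from B3LYP-D3(BJ)/def2-SVP to M06-2X/def2-TZVP//B3LYP-D3(BJ)/def2-SVP raises the barrier, counted from the reactant at its lowest located minimum, by 2.5 kcal/mol.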